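Let us begin at the board. All four paths start from one pair of molecules: the diene `CO/[CH:2]=[CH:4]\[CH:9]=[CH2:1]` and the aldehyde `c1coc([CH:8]=[O:3])n1`. The methoxy group stands on C2, and C1 is the bare methylene end. The aldehyde carbon C8 carries the five-membered ring and is double-bonded to O3.

The fork lies in which end of the diene meets which end of the carbonyl. On the ortho paths, C2-C8 and C1-O3 form, as drawn in `CO/[CH:2]=[CH:4]\[CH:9]=[CH2:1].c1coc([CH:8]=[O:3])n1>>CO[C@H:2]1[CH:4]=[CH:9][CH2:1][O:3][C@@H:8]1c1ncco1`. On the meta paths, C1-C8 and C2-O3 form, as drawn in `CO/[CH:2]=[CH:4]\[CH:9]=[CH2:1].c1coc([CH:8]=[O:3])n1>>CO[C@@H:2]1[CH:4]=[CH:9][CH2:1][C@H:8](c2ncco2)[O:3]1`. Either way two bonds form and a six-membered ring closes, holding C2, C4, C9, C1, C8 and O3. In both drawings C4-C9 rises to a double bond, while C2-C4, C9-C1 and C8-O3 each drop to a single bond.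

Look at what the two connections leave behind. In the ortho ring, C2 and C8 are neighbours; in the meta ring, C2 is bonded to O3 and to the methoxy oxygen. Each connection then goes by two names, endo and exo. The ortho pair gives `CO[C@H:2]1[CH:4]=[CH:9][CH2:1][O:3][C@@H:8]1c1ncco1` and `CO[C@@H:2]1[CH:4]=[CH:9][CH2:1][O:3][C@@H:8]1c1ncco1`, and the meta pair gives `CO[C@H:2]1[CH:4]=[CH:9][CH2:1][C@H:8](c2ncco2)[O:3]1` and `CO[C@@H:2]1[CH:4]=[CH:9][CH2:1][C@H:8](c2ncco2)[O:3]1`. Within each pair, the drawings differ in the configuration at C2.

We have three questions for the board. How far has each new bond come at its transition state? How high does each barrier stand above the common zero? And do the products go along with those barriers?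

For the first question we need our yardstick: bond orders are Wiberg bond orders in the IAO basis, at B3LYP-D3(BJ)/def2-SVP. Take the endo ortho path. Its saddle point has C2-C8 at 2.09 Å and C1-O3 at 1.92 Å at the transition state of the endo ortho path. On that path, C2-C8 stands at 44% of its change in bond order, and C1-O3 stands at 47% of its change in bond order.

Then comes the exo ortho path, whose optimised structure has C2-C8 at 2.19 Å and C1-O3 at 1.86 Å at the transition state of the exo ortho path. Here C2-C8 stands at 41% of its change in bond order, and C1-O3 stands at 50% of its change in bond order.

Now we redraw the connections for the meta pair. The exo meta saddle point has C1-C8 at 2.08 Å and C2-O3 at 2.04 Å at the transition state of the exo meta path. For this path, C1-C8 stands at 47% of its change in bond order, and C2-O3 stands at 33% of its change in bond order.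

The endo meta saddle point has C1-C8 at 2.06 Å and C2-O3 at 2.02 Å at the transition state of the endo meta path. Here too we read both bonds: C1-C8 stands at 48% of its change in bond order, and C2-O3 stands at 35% of its change in bond order.

On to the heights. Unless something else is named, barriers are counted from the separated molecules and given in electronic energy, in the gas phase, at ωB97M-V/def2-TZVP//B3LYP-D3(BJ)/def2-SVP. In the calculation the four paths stand in rising order of the barrier in electronic energy above the separated molecules at ωB97M-V/def2-TZVP//B3LYP-D3(BJ)/def2-SVP in the gas phase: the endo meta path, 17.8 kcal/mol, and the exo meta path, 18.1 kcal/mol, about the same; the endo ortho path, 26.0 kcal/mol; the exo ortho path, 28.9 kcal/mol.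

Take the meta pair on its own: the barrier in electronic energy above the separated molecules at ωB97M-V/def2-TZVP//B3LYP-D3(BJ)/def2-SVP in the gas phase of the endo meta path and that of the exo meta path lie 0.3 kcal/mol apart, which counts as about the same. The endo meta path and the exo meta path lie too close to name a winner.

Next we cross from one connection to the other. Within the endo pair, the barrier in electronic energy above the separated molecules at ωB97M-V/def2-TZVP//B3LYP-D3(BJ)/def2-SVP in the gas phase of the endo meta path lies 8.2 kcal/mol below that of the endo ortho path. Setting exo ortho beside endo meta, the barrier in electronic energy above the separated molecules at ωB97M-V/def2-TZVP//B3LYP-D3(BJ)/def2-SVP in the gas phase of the exo ortho path lies 11.1 kcal/mol above that of the endo meta path.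

Where does each saddle point stand along its own path? For the meta pair, the transition state of the exo meta path is early, while the transition state of the endo meta path is central. For the ortho pair, the transition state of the endo ortho path is central, and the transition state of the exo ortho path is central.

The products come next, and the calculation places them in rising order of the reaction energy in electronic energy between the separate, relaxed molecules of the two sides at ωB97M-V/def2-TZVP//B3LYP-D3(BJ)/def2-SVP in the gas phase: the endo meta path, -34.3 kcal/mol, and the exo meta path, -33.8 kcal/mol, about the same; the endo ortho path, -24.8 kcal/mol; the exo ortho path, -22.8 kcal/mol.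

Does the reaction energy go along with the barrier here?

Among the four paths, in every pair that differs in both, the lower barrier in electronic energy above the separated molecules at ωB97M-V/def2-TZVP//B3LYP-D3(BJ)/def2-SVP in the gas phase goes with the lower reaction energy between the separate, relaxed molecules of the two sides.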